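`C[N+:9](C)(C)[N-:5][C:7](=[O:2])[CH2:8]C1OCCO1`

The bonds to account for are C8-N5, which has to be made, and C8-C7 and N5-N9, which have to be broken, in `C[N+:9](C)(C)[N-:5][C:7](=[O:2])[CH2:8]C1OCCO1>>C[N:9](C)C.C1COC([CH2:8][N:5]=[C:7]=[O:2])O1`. The step drawn here, read from left to right, is a Curtius-type rearrangement of an N-acyl aminimide, the carbon group passing from the acyl carbon to nitrogen as the tertiary amine leaves.

The starting molecule `C[N+:9](C)(C)[N-:5][C:7](=[O:2])[CH2:8]C1OCCO1` is neutral overall, with two opposite formal charges on neighbouring atoms. N9 carries three methyl groups and the plus charge. N5 carries the minus charge, has no hydrogen, and is bonded to N9 and to the acyl carbon C7. C7 has a double bond to O2 and a single bond to C8. C8 is a methylene carbon, and its other neighbour is the acetal carbon of a five-membered ring of three carbons and two oxygens. N5-N9 breaks, giving trimethylamine `C[N:9](C)C`, in which N9 is neutral and bonded to its three methyl groups alone. C8-C7 breaks and C8-N5 forms. C7-N5 rises to a double bond. In the second product, the isocyanate `[O:2]=[C:7]=[N:5][CH2:8]C1OCCO1`, N5 bears C8 and no charge, while C7 bears N5 and O2 alone.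

Both barriers count from the reactant at its lowest located minimum, at B3LYP-D3(BJ)/def2-SVP in the gas phase, with geometries and harmonic frequencies of that level; in this class one molecule passes through the saddle point. The zero-point energy is the vibrational energy left at absolute zero; the saddle point's share less the starting point's is added to the electronic barrier. This step's barrier is 35.6 kcal/mol in electronic energy and 31.5 kcal/mol with zero-point energy: a correction of -4.1 kcal/mol. The median of the corrections over 33 counted steps of this class is -4.0 kcal/mol; between -4.2 kcal/mol and -3.9 kcal/mol lie four of five; the step told here lies inside that range. On a further step of the class take 4.0 kcal/mol off the electronic barrier and keep a margin of 0.2 kcal/mol: that held in at least four of five counted steps. For this step the median correction gives 31.6 kcal/mol, the computed barrier 31.5 kcal/mol: a gap of 0.1 kcal/mol, inside the margin.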